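`CO[C@H:7]1[CH:3]=[C:1](Oc2ccccc2)[C:5]1=O`

A methoxy group sits on C7, a ring carbon that also carries one hydrogen and is the single stereogenic centre of the reactant `CO[C@H:7]1[CH:3]=[C:1](Oc2ccccc2)[C:5]1=O`. A phenoxy group sits on C1, through its oxygen, and C1 is one end of the ring double bond. The other end of that double bond is C3, which carries one hydrogen and is bonded to C7. C5 is the carbonyl carbon: it bears the ketone oxygen and is bonded to both C1 and C7. The phenoxy group therefore stands on a carbon next to the carbonyl carbon, and the methoxy group stands on the other carbon next to it. The molecule is a ketone whose carbonyl carbon belongs to a four-membered ring of carbon atoms, and that ring also holds one carbon-carbon double bond.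

The step is a ring opening in which no new connection between atoms is made, and reactant and product are isomers. C5-C7 breaks, and the ring is lost with it. C5-C1 rises to a double bond, C3-C7 rises to a double bond, and C1-C3 drops to a single bond. The product `CO/[CH:7]=[CH:3]/[C:1](Oc1ccccc1)=[C:5]=O` is an open chain with a ketene at one end. The ketone oxygen stays on C5, which is now the central carbon of that ketene and bears no other substituent. The phenoxy group stays on C1, the other ketene carbon, with its benzene ring unchanged. C3 keeps its hydrogen and links C1 to C7. The methoxy group stays on C7, now the far end of the chain, where it shares the carbon with one hydrogen. The stereogenic centre of the reactant is gone, and the chain has a stereogenic double bond in its place, drawn (E), with the methoxy group and C1 on opposite sides.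

A card of this reaction's class is counted over 35 reactions that we have computed ourselves, each with a path that joins its two ends; each is, as drawn, an electrocyclic ring opening of a cyclobutenone to a vinylketene; all of them are computed here along the path that forms the new stereogenic double bond in the (E) form, have a group bound through O, N, S or Se as their varied group, and have 12 to 16 non-hydrogen atoms in all. The level is ωB97M-V/def2-TZVP//B3LYP-D3(BJ)/def2-SVP in the gas phase, the energies are electronic, and a barrier counts from the minimum at the reactant end of the path. On the card the middle eight tenths of the barriers run from 22.3 kcal/mol to 35.6 kcal/mol, around a median of 28.8 kcal/mol. How far such an estimate carries, the members show: left out in turn and given the median of the others, they are missed by 4.4 kcal/mol on the mean; for 31% of them the estimate lies within two kcal/mol. This reaction's own estimate, made without it, is 29.0 kcal/mol. The barrier from the calculation itself is 26.1 kcal/mol. Among the card's barriers this one lies inside the span that holds eight of ten. At 2.9 kcal/mol too high, the estimate's miss is smaller than the card's mean error of 4.4 kcal/mol. At the saddle point, C5-C7 measures 2.11 Å to 2.20 Å in eight of ten of the card's reactions, 2.15 Å by the card's estimate and 2.15 Å in the calculation. As judged by how far its bonds have changed, the saddle point is late.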